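What could the forecaster see? It had the drawn reaction, `C[C:4]1=[C:9](c2cccnc2)[CH2:5][C:8](=O)[O:1][CH2:3]1>>C[C:4]([C:9](c1cccnc1)=[CH2:5])=[CH2:3].O=[C:8]=[O:1]`, and the list of bonds that change, and it had no number from any calculation. As drawn, from left to right, this step is a retro-hetero-Diels-Alder loss of carbon dioxide from a 3,6-dihydro-2-pyranone to a diene. The ring as drawn has six atoms: C3, O1, C8, C5, C9 and C4. A double bond joins C4 and C9, C4 bears a methyl group, C9 bears a pyridine ring, C5 and C3 are methylene carbons, and C8 carries the carbonyl oxygen. Two bonds break, C5-C8 and C3-O1. C5-C9 and C4-C3 each rise to a double bond, C9-C4 drops to a single bond, and O1-C8 rises to a double bond. All of that is legible from the drawing. What stays hidden is how high the step climbs, how long the two breaking bonds are at the top, and how far the step has gone there.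

The forecaster reasoned that the pyridine ring would conjugate with the new double bonds and lower the barrier somewhat. It reasoned that breaking a strong carbon-carbon bond and an ester carbon-oxygen bond in one motion would still be a demanding thermal step. The forecaster thought that the great stability of carbon dioxide would leave the electronic energy change close to thermoneutral or uphill, and it concluded that the transition state should lie late with both bonds well extended. The forecaster judged the carbon-oxygen bond to be the more polarizable and weaker one, and it expected that bond to stretch less in absolute terms. It expected the carbon-carbon bond to start longer and to reach farther.

Each of these claims can now go to the calculation, beginning with the height. What does the climb cost? Barriers are counted from the minimum at the reactant end of the path; unless something else is named they are given in electronic energy, in the gas phase, at ωB97M-V/def2-TZVP//B3LYP-D3(BJ)/def2-SVP. The calculation gives a barrier of 44.2 kcal/mol in electronic energy above the minimum at the reactant end of the path at ωB97M-V/def2-TZVP//B3LYP-D3(BJ)/def2-SVP in the gas phase. The blind forecast of 38.0 kcal/mol for the barrier in electronic energy above the minimum at the reactant end of the path at ωB97M-V/def2-TZVP//B3LYP-D3(BJ)/def2-SVP in the gas phase came out 6.2 kcal/mol too low. And the balance between the two ends? The step comes out with a reaction energy of 0.4 kcal/mol in electronic energy between the minima at the two ends of the path at ωB97M-V/def2-TZVP//B3LYP-D3(BJ)/def2-SVP in the gas phase.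

Next come the lengths, one bond at a time. For the carbon-carbon bond the computed path has a C5-C8 distance of 1.52 Å at the reactant end of the path and a C5-C8 distance of 1.72 Å at the transition state. The forecast of 2.30 Å for C5-C8 came out 0.58 Å too long. The carbon-oxygen bond comes with a C3-O1 distance of 1.43 Å at the reactant end of the path and a C3-O1 distance of 2.25 Å at the transition state. The forecast of 2.10 Å for C3-O1 came out 0.15 Å too short, which counts as a hit. But the guess that the carbon-oxygen bond would stretch less and the carbon-carbon bond reach farther does not hold.

A second measure comes next: the bond orders are of Wiberg's kind, in the IAO basis and the charges are IAO charges, at B3LYP-D3(BJ)/def2-SVP. How much of each breaking bond is left at the top? The optimised structure has C5-C8 with a bond order of 0.67 at the transition state and C3-O1 with a bond order of 0.25. And the bonds that change only in order? The two carbon-carbon bonds at the methylene ends appear as C5-C9 with a bond order of 1.23 and C4-C3 with a bond order of 1.51. The remaining pair appears as O1-C8 with a bond order of 1.51 and C9-C4 with a bond order of 1.33.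

Does charge shift within the atoms that leave as carbon dioxide? The calculation places a charge of -0.33 e on O1 at the reactant end of the path beside a charge of -0.44 e on O1 at the transition state. For the carbonyl carbon the pair is a charge of 0.52 e on C8 at the reactant end of the path and a charge of 0.53 e on C8 at the transition state.

What motion crosses the top? The transition state has a single imaginary frequency of 431i cm-1. C5-C8 makes up 48% of the stretching of the two breaking bonds in the imaginary mode, and C3-O1 makes up 52% of the stretching of the two breaking bonds in the imaginary mode. The path has a single stage.

That leaves the last question, how far the step has come at the top. Bond by bond, C5-C8 stands at 31% of its change in bond order at the transition state, and C3-O1 stands at 73% of its change in bond order. At the transition state, C3-O1 is further along than C5-C8. The two breaking bonds have made 52% of their change in bond order on average at the transition state. The blind forecast that the transition state would be late does not hold: the transition state is central.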